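`C[C:8]([CH:4]=[CH2:5])=[CH2:3].COC(=O)[CH:1]=[CH2:6]`

Six carbon atoms, C1, C5, C4, C8, C3 and C6, make up the ring of reacting atoms at the saddle point of this cycloaddition, and every bond that changes lies within it. The diene `C[C:8]([CH:4]=[CH2:5])=[CH2:3]` carries a methyl group on C8 and takes part in its s-cis form; the alkene `COC(=O)[CH:1]=[CH2:6]` bears a methyl ester group on C1. As drawn, two bonds form: C5-C1 forms and C3-C6 forms. Within the diene, C5-C4 drops to a single bond and C8-C3 drops to a single bond, while C4-C8 rises to a double bond. In the alkene, C1-C6 drops to a single bond. The product `COC(=O)[C@H]1CC=C(C)CC1` is a cyclohexene in which the ester-bearing carbon is joined to the methylene group next to the unsubstituted alkene carbon. The transition state treated here is the endo one.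

The saddle point and the minima on both sides were optimised at B3LYP-D3(BJ)/def2-SVP in the gas phase, and each further level enters only as a single point on those structures. Two questions are then open. How does the barrier of this one step respond when the basis set is exchanged and everything else in the level's name is kept? And how does it respond when the basis set is kept and the other part of the name is exchanged? As a convention for what comes next, energies are given in electronic energy at B3LYP-D3(BJ)/def2-SVP in the gas phase, unless something else is named, and a barrier is counted from the separated molecules.

The shifts come before the absolute values. For the exchange of basis set, the single points indicate that going from B3LYP-D3(BJ)/def2-SVP to B3LYP-D3(BJ)/def2-TZVP//B3LYP-D3(BJ)/def2-SVP, in electronic energy in the gas phase, raises the barrier, counted from the separated molecules, by 4.3 kcal/mol. For the second exchange, the result is that going from B3LYP-D3(BJ)/def2-SVP to ωB97X-D/def2-SVP//B3LYP-D3(BJ)/def2-SVP, in electronic energy in the gas phase, raises the barrier, counted from the separated molecules, by 4.2 kcal/mol. These two statements concern this saddle point and these levels alone; which value is to be trusted is a matter on which the present data are silent.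

The barriers themselves, in the same order of levels, are as follows: keeping the structures of the saddle point and of the minima on both sides as B3LYP-D3(BJ)/def2-SVP gave them, the barrier in electronic energy above the separated molecules in the gas phase is 9.4 kcal/mol at B3LYP-D3(BJ)/def2-SVP, 13.8 kcal/mol at B3LYP-D3(BJ)/def2-TZVP and 13.6 kcal/mol at ωB97X-D/def2-SVP.

The reaction energies form a separate matter. At the geometry's own level the cycloaddition has a -47.0 kcal/mol reaction energy in electronic energy between the separate, relaxed molecules of the two sides at B3LYP-D3(BJ)/def2-SVP in the gas phase. The first single point yields a -38.5 kcal/mol reaction energy in electronic energy between the separate, relaxed molecules of the two sides at B3LYP-D3(BJ)/def2-TZVP//B3LYP-D3(BJ)/def2-SVP in the gas phase. The remaining single point assigns to the step a -54.5 kcal/mol reaction energy in electronic energy between the separate, relaxed molecules of the two sides at ωB97X-D/def2-SVP//B3LYP-D3(BJ)/def2-SVP in the gas phase.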